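The forecaster could see the structures, the bonds that change, the level and the medium, and it could see no number of the calculation. The reaction as drawn is `COc1cccc(/[CH:1]=[N+:5](/C)[O-:9])c1.FC[C:8]#[CH:7]>>COc1cccc([C@@H:1]2[N:5](C)[O:9][CH:7]=[C:8]2CF)c1`. As drawn, from left to right, this step is a 1,3-dipolar cycloaddition of a nitrone to an alkyne. Partner A is `COc1cccc(/[CH:1]=[N+:5](/C)[O-:9])c1`, which bears C1, N5 and O9, and partner B is `[CH:7]#[C:8]CF`, which bears C7 and C8.

In partner A, C1 bears the methoxyphenyl ring and N5 bears a methyl group; N5 carries a formal positive charge and O9 a formal negative one. In partner B, C8 bears the fluoromethyl group and C7 is the terminal carbon of the triple bond. Two bonds form, C1-C8 and O9-C7, and a five-membered ring closes through C1, N5, O9, C7 and C8. C1-N5 drops to a single bond, and C8-C7 drops to a double bond.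

The forecaster reasoned that the barrier would be set by three things: the loss of conjugation in the dipole, the bending of the linear alkyne and the pairing of the frontier orbitals. It reasoned that the methoxyphenyl ring would have to twist partly out of conjugation as C1 pyramidalized. The forecaster argued that the fluoromethyl group would make the alkyne a slightly better acceptor. The forecaster judged alkynes to be poorer partners than strained or activated alkenes because bending the triple bond would be costly. It expected a barrier somewhat above those of activated alkenes, counted from the complex of the two partners.

For the geometry, the forecaster assumed that the two new bonds would grow unevenly. It mistook C1 for the more nucleophilic end, which in a nitrone is the oxygen, and took C8 to be the alkyne's more electrophilic one, so it reasoned that C1-C8 should be the more advanced bond and O9-C7 should trail it. Both distances were expected to stay above their final values, and the alkyne was expected to be only partly bent. The forecaster concluded that the transition state would be central, since a fair amount of bond formation should have occurred by then.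

In the calculation, the path has a single stage, and the saddle point carries a single imaginary frequency of 421i cm-1. Within that motion, C1-C8 makes up 55% of the stretching of the two forming bonds in the imaginary mode, and O9-C7 makes up 45% of the stretching of the two forming bonds in the imaginary mode.

The optimised structure has C1-C8 at 2.23 Å at the transition state, against C1-C8 at 1.52 Å at the product end of the path. The blind forecast of 2.20 Å for C1-C8 at the transition state turned out 0.03 Å too short, which counts as a hit. The carbon-oxygen contact comes next, with O9-C7 at 2.00 Å, against O9-C7 at 1.35 Å at the product end of the path. The blind forecast of 2.35 Å for O9-C7 at the transition state turned out 0.35 Å too long.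

How far have the bonds come? For this question, the charges are IAO charges and the bond orders are of Wiberg's kind, in the IAO basis, at B3LYP-D3(BJ)/def2-SVP. The bond order of O9-C7 at the transition state, 0.38, is larger than that of C1-C8, 0.30. The bonds of the two partners stand at a C1-N5 bond order of 1.35 at the transition state, a C8-C7 bond order of 2.44 and an N5-O9 bond order of 1.19. C1-C8 stands at 31% of its change in bond order, and O9-C7 stands at 34% of its change in bond order. On average the two forming bonds stand at 33% of their change in bond order, with a synchronicity of 0.95 at the transition state. At the transition state, O9-C7 and C1-C8 are about equally far along. The forecaster's guess that C1-C8 would be the more advanced bond does not hold. The blind forecast that the transition state would be central does not hold: this is an early transition state.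

Charge also moves between the two molecules: partner A has given up 0.07 e of charge at the transition state, and partner B has taken up 0.07 e of charge at the transition state. Atom by atom, C1 carries -0.08 e on C1 at the reactant end of the path and -0.02 e on C1 at the transition state. On the other side of that new bond, C8 carries -0.05 e on C8 at the reactant end of the path and -0.12 e on C8 at the transition state.

The frontier orbitals of the separate molecules come next. Partner A has the HOMO of partner A at -5.6 eV at B3LYP-D3(BJ)/def2-SVP and the LUMO of partner A at -1.5 eV at B3LYP-D3(BJ)/def2-SVP. Partner B has the HOMO of partner B at -7.8 eV at B3LYP-D3(BJ)/def2-SVP and the LUMO of partner B at 0.1 eV at B3LYP-D3(BJ)/def2-SVP. The gap from the HOMO of partner B to the LUMO of partner A at B3LYP-D3(BJ)/def2-SVP, 6.3 eV, is larger than the gap from the HOMO of partner A to the LUMO of partner B at B3LYP-D3(BJ)/def2-SVP, 5.7 eV.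

For the energetics, here the level is ωB97M-V/def2-TZVP//B3LYP-D3(BJ)/def2-SVP in the gas phase, energies are told in enthalpy and a barrier is measured from the complex of the two partners, save where something else is named. Split by partner, the 15.7 kcal/mol of electronic energy to distort partner A, the 11.2 kcal/mol of electronic energy to distort partner B and the electronic interaction energy of -20.0 kcal/mol between them add up to the barrier of 6.9 kcal/mol in electronic energy above the separated molecules at B3LYP-D3(BJ)/def2-SVP in the gas phase. Between the two ends of the path lies a -40.6 kcal/mol reaction energy between the minima at the two ends of the path, in enthalpy at ωB97M-V/def2-TZVP//B3LYP-D3(BJ)/def2-SVP in the gas phase. The climb to the saddle point comes out as an 18.3 kcal/mol barrier above the complex of the two partners, in enthalpy at ωB97M-V/def2-TZVP//B3LYP-D3(BJ)/def2-SVP in the gas phase. The blind forecast of 19.0 kcal/mol for the barrier in enthalpy above the complex of the two partners at ωB97M-V/def2-TZVP//B3LYP-D3(BJ)/def2-SVP in the gas phase turned out 0.7 kcal/mol too high, which counts as a hit.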